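When `O=C=C(F)F` meets `FC(F)(F)C#CC1CCC1`, which way round does the new ring close?

Let us go slowly and begin with what both routes share: the same two starting molecules. Here they are with their reacting atoms labelled: `O=[C:6]=[C:1](F)F` and `FC(F)(F)[C:9]#[C:4]C1CCC1`. In `O=[C:6]=[C:1](F)F`, C6 is the carbonyl carbon, bonded to the oxygen, and C1 is the carbon that carries the two fluorines. In `FC(F)(F)[C:9]#[C:4]C1CCC1`, C9 and C4 are joined by the triple bond; C9 carries the trifluoromethyl group and C4 carries the cyclobutyl ring. Of these two groups, the cyclobutyl ring is the lighter one and the trifluoromethyl group the heavier one, and the two paths take their names from that.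

Now look at what has to happen. Both drawn products hold a new four-membered ring, and each carbon of the triple bond has to bond to one carbon of the other molecule. That can be done in two ways. On the lighter-group carbon to carbonyl carbon path, `O=[C:6]=[C:1](F)F.FC(F)(F)[C:9]#[C:4]C1CCC1>>O=[C:6]1[C:1](F)(F)[C:9](C(F)(F)F)=[C:4]1C1CCC1`, C6-C4 forms and C1-C9 forms, which gives `O=C1C(C2CCC2)=C(C(F)(F)F)C1(F)F`. On the heavier-group carbon to carbonyl carbon path, `O=[C:6]=[C:1](F)F.FC(F)(F)[C:9]#[C:4]C1CCC1>>O=[C:6]1[C:1](F)(F)[C:4](C2CCC2)=[C:9]1C(F)(F)F`, C6-C9 forms and C1-C4 forms, which gives `O=[C:6]1[C:9](C(F)(F)F)=[C:4](C2CCC2)[C:1]1(F)F`. On either path C1-C6 drops to a single bond and C4-C9 ends as a double bond. So the carbonyl carbon ends up bonded to the carbon bearing the cyclobutyl ring in one product and to the carbon bearing the trifluoromethyl group in the other.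

Two things are open. How high is the barrier on each path? And in what do the two transition states differ? Charges are IAO charges and bond orders are Wiberg bond orders in the IAO basis, at B3LYP-D3(BJ)/def2-SVP.

Follow the lighter-group carbon to carbonyl carbon path to its transition state. Of its two new bonds, which has come further? C6-C4 is further along than C1-C9 at the transition state of the lighter-group carbon to carbonyl carbon path. And what charges do the two carbons of the triple bond carry at that point? The optimised structure has C4 with a charge of 0.06 e at the transition state of the lighter-group carbon to carbonyl carbon path and C9 with a charge of -0.05 e.

Put the same two questions to the other path. C6-C9 is further along than C1-C4 at the transition state of the heavier-group carbon to carbonyl carbon path. For the charges, the calculation finds C9 with a charge of -0.11 e at the transition state of the heavier-group carbon to carbonyl carbon path and C4 with a charge of 0.11 e.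

With both transition states in view, how high are the two barriers? Unless something else is named, barriers are counted from the separated molecules and given in electronic energy, in the gas phase, at ωB97M-V/def2-TZVP//B3LYP-D3(BJ)/def2-SVP. From the heavier-group carbon to carbonyl carbon path to the lighter-group carbon to carbonyl carbon path the barrier in electronic energy above the separated molecules at ωB97M-V/def2-TZVP//B3LYP-D3(BJ)/def2-SVP in the gas phase goes up by 3.1 kcal/mol, from 7.3 kcal/mol to 10.4 kcal/mol. The heavier-group carbon to carbonyl carbon path is favoured over the lighter-group carbon to carbonyl carbon path, of the paths computed.

Now set the transition states side by side. How far have the forming bonds come? The mean share of their change in bond order that the two forming bonds have made at the transition state of the heavier-group carbon to carbonyl carbon path, 19%, is smaller than that at the transition state of the lighter-group carbon to carbonyl carbon path, 25%, and the transition state is early in both paths. How evenly do the two forming bonds move? The synchronicity at the transition state of the heavier-group carbon to carbonyl carbon path, 0.39, is smaller than that at the transition state of the lighter-group carbon to carbonyl carbon path, 0.45. Turning to the atoms of `O=[C:6]=[C:1](F)F`, the two paths are about the same in the charge on C1 and the charge on C6, all at the transition state.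

What about the two products? The reaction energy in electronic energy between the separate, relaxed molecules of the two sides at ωB97M-V/def2-TZVP//B3LYP-D3(BJ)/def2-SVP in the gas phase on the heavier-group carbon to carbonyl carbon path, -74.8 kcal/mol, and that on the lighter-group carbon to carbonyl carbon path, -73.9 kcal/mol, are about the same.

Set beside the gap we met above, the barrier in electronic energy above the separated molecules at B3LYP-D3(BJ)/def2-SVP in the gas phase on the heavier-group carbon to carbonyl carbon path, 2.2 kcal/mol, is lower than that on the lighter-group carbon to carbonyl carbon path, 5.3 kcal/mol.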